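The methoxy member: `[CH2:2]=[S+:4][O-:8].CO/[CH:6]=[CH:3]/C=O>>CO[C@@H:6]1[O:8][S:4][CH2:2][C@H:3]1C=O`

The ethyl member: `[CH2:2]=[S+:4][O-:8].CC/[CH:6]=[CH:3]/C=O>>CC[C@@H:6]1[O:8][S:4][CH2:2][C@H:3]1C=O`

As drawn, from left to right, either reaction is a 1,3-dipolar cycloaddition of a sulfine (a thiocarbonyl oxide) to an alkene.

Both the methoxy member and the ethyl member start from the same sulfine, with its methylene carbon C2, its sulfur S4 and its oxygen O8. In both, the alkene partner is an unsaturated aldehyde whose double bond runs from C3, which carries the formyl group, to C6. C2 bonds to C3 and O8 bonds to C6, so two new bonds form. C2-S4 drops to a single bond and C3-C6 drops to a single bond; as drawn, no bond breaks. S4 and O8 stay bonded to each other, and their formal charges are gone in the product. The one change is the group on C6: a methoxy group in the methoxy member, an ethyl group in the ethyl member. It sits directly on a reacting atom, the one that takes the new bond to O8. Each product is a saturated five-membered ring of S4, O8, C6, C3 and C2, with the formyl group on C3 and the varied group on C6.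

The zero of both barriers is the separated molecules; every barrier below is an electronic energy in the gas phase; a gap is called only where it is larger than 1.0 kcal/mol; no structure is optimised anew for either level: the geometries are those of B3LYP-D3(BJ)/def2-SVP.

The methoxy member's barrier stands at 6.3 kcal/mol and the ethyl member's at 8.7 kcal/mol at B3LYP-D3(BJ)/def2-SVP, a gap of 2.4 kcal/mol with the methoxy member as the lower.

The methoxy member comes to a barrier of 17.0 kcal/mol at ωB97M-V/def2-TZVP, the ethyl member to one of 19.2 kcal/mol: the methoxy member has the lower one, by 2.2 kcal/mol.

From B3LYP-D3(BJ)/def2-SVP to ωB97M-V/def2-TZVP the methoxy member's barrier moves by +10.7 kcal/mol and the ethyl member's by +10.5 kcal/mol; the gap, the ethyl member's barrier less the methoxy member's, goes from +2.4 kcal/mol to +2.2 kcal/mol: a move of 0.2 kcal/mol.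

Across 436 counted pairs of 356 reactions in this class, a single barrier moves by a median of 11.6 kcal/mol, the gap of a pair by a median of 0.7 kcal/mol, signs left aside; eight of ten gaps keep within 1.1 kcal/mol; 297 of the pairs have a gap that is called at B3LYP-D3(BJ)/def2-SVP: at ωB97M-V/def2-TZVP the order is kept in 249 of these, turned round in none and too close to call in 48; this pair is among those counted.

If a further pair of this class is in question, the gap at ωB97M-V/def2-TZVP is estimated as the gap at B3LYP-D3(BJ)/def2-SVP, plus or minus 1.1 kcal/mol in eight cases of ten; a barrier by itself moves by 11.6 kcal/mol in the median, at least twice as far as a gap (0.7 kcal/mol); what is counted is how the change of level carries through a pair, not the error of either level.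

This pair's gap moves by 0.2 kcal/mol, within the 1.1 kcal/mol that eight of ten keep; the order of the two holds, with the methoxy member the lower at B3LYP-D3(BJ)/def2-SVP as at ωB97M-V/def2-TZVP.

How often such an estimate holds was counted on some computed cases of the class; for further cases it may hold less often.

Each member's transition state is the exo one; the endo paths are not compared here.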